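`COC(=O)C[C:4]#[N+:6][S-:5].FC(F)(F)[C:3]#[N:2]`

Let us begin with what stays put on the board. Both reactions use the same molecule, `COC(=O)C[C:4]#[N+:6][S-:5]`, with its ester group and a methylene carbon attached to C4, and a chain running from C4 through N6 to S5. Both bring that chain to a cyano group, in which C3 is triple-bonded to N2. Two bonds form in each case: C4-N2 and S5-C3. The product carries a new five-membered ring, and the ester side chain stays on it untouched.

We write out the trifluoromethyl member, `COC(=O)C[C:4]#[N+:6][S-:5].FC(F)(F)[C:3]#[N:2]>>COC(=O)C[c:4]1[n:6][s:5][c:3](C(F)(F)F)[n:2]1`, and under it the 1,3-dioxolan-2-yl member, `COC(=O)C[C:4]#[N+:6][S-:5].C1COC([C:3]#[N:2])O1>>COC(=O)C[c:4]1[n:6][s:5][c:3](C2OCCO2)[n:2]1`.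

Now for the one change. C3 carries a trifluoromethyl group in one reaction and a 1,3-dioxolan-2-yl group in the other, and nothing else differs. The altered group therefore sits directly on a reacting atom, the carbon where S5-C3 forms. N2 is the neighbour of that carbon, and C4 and S5 belong to the molecule we left alone.

Here are our questions. What does the swap do to the barrier? What does it do at the transition state, to S5-C3 on the altered carbon, and then to the other new bond, C4-N2? And where does each reaction end up?

We need to fix our terms before we write an energy on the board: the level is ωB97M-V/def2-TZVP//B3LYP-D3(BJ)/def2-SVP in the gas phase, the energies are given in electronic energy and a barrier is counted from the separated molecules, unless something else is named. For the barrier itself, from the 1,3-dioxolan-2-yl member to the trifluoromethyl member the barrier in electronic energy above the separated molecules at ωB97M-V/def2-TZVP//B3LYP-D3(BJ)/def2-SVP in the gas phase goes down by 2.9 kcal/mol, from 3.3 kcal/mol to 0.4 kcal/mol.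

Let us put the two transition states side by side, and agree on our measures: charges are IAO charges and bond orders are Wiberg bond orders in the IAO basis, at B3LYP-D3(BJ)/def2-SVP. As for their position on the path, the transition state is early in both members.

We take S5-C3 on the carbon we altered, then C4-N2, and ask how far each has come in the two members. The two members are about the same in the share of its change in bond order that C4-N2 has made, the share of its change in bond order that S5-C3 has made, the charge on C4 and the charge on C3, all at the transition state.

That leaves the two atoms that meet the changes from the other side. S5 is the atom arriving at the altered carbon, and in the calculation the charge on S5 at the transition state of the trifluoromethyl member, 0.02 e, is more positive than that at the transition state of the 1,3-dioxolan-2-yl member, -0.01 e. N2 is the neighbour of that carbon, and here the charge on N2 at the transition state of the trifluoromethyl member, -0.26 e, is more positive than that at the transition state of the 1,3-dioxolan-2-yl member, -0.29 e.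

Now we follow each reaction down to its ring, where the reaction energy in electronic energy between the separate, relaxed molecules of the two sides at ωB97M-V/def2-TZVP//B3LYP-D3(BJ)/def2-SVP in the gas phase for the trifluoromethyl member, -67.0 kcal/mol, is lower than that for the 1,3-dioxolan-2-yl member, -63.0 kcal/mol.

We close on the two barriers at the level of the optimised geometries: the barrier in electronic energy above the separated molecules at B3LYP-D3(BJ)/def2-SVP in the gas phase for the trifluoromethyl member, -2.4 kcal/mol, is lower than that for the 1,3-dioxolan-2-yl member, 0.1 kcal/mol.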